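How does the furan ring get from carbon to nitrogen when this five-membered ring falls apart and loses carbon dioxide?

Let us take it slowly and start at the reactant end of the path, with the molecule as drawn: `O=[c:4]1[o:3][n:6][c:8](-[c:2]2ccco2)[o:7]1`. Read the ring atom by atom. C4 carries a doubly bonded oxygen outside the ring and is joined to O3 and O7. O3 is joined to N6, N6 to C8, and C8 back to O7, which closes a ring of five atoms. C8 also carries the furan ring through its atom C2.

Now set beside it what stands at the product end: `O=[C:4]=[O:3]` and `[O:7]=[C:8]=[N:6][c:2]1ccco1`. Carbon dioxide holds C4, O3 and the oxygen from outside the ring. In the other product, the furan carbon C2 is bonded to N6, and N6, C8 and O7 stand in a row.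

Listing the differences gives the bonds that change. Three bonds break: N6-O3, C4-O7 and C2-C8. One bond forms: C2-N6. C8-O7 rises to a double bond, and O3-C4 rises to a double bond. Put simply, C2 moves from C8 to N6, and C4 leaves with O3.

Three things are open. How high is the barrier? Where along the path does the transition state lie? And do these four bonds change together or one after the other?

To answer them we need two conventions. The level is B3LYP-D3(BJ)/def2-SVP in the gas phase and the energies are given in electronic energy, unless something else is named; a barrier is counted from the minimum at the reactant end of the path. For the bonds, charges are IAO charges and bond orders are Wiberg bond orders in the IAO basis.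

With that in hand, follow the path. Look at the two ring bonds N6-O3 and C4-O7, at C2-C8, and at the gap between C2 and N6, where a bond has yet to form. In the calculation, 24% into the stretch of the path in which the bonds change, the electronic energy at B3LYP-D3(BJ)/def2-SVP in the gas phase stands at 36.7 kcal/mol above the minimum at the reactant end of the path; C2-N6 is 2.18 Å long (bond order 0.11), C2-C8 is 1.49 Å long (0.94), N6-O3 is 1.79 Å long (0.57), C4-O7 is 1.89 Å long (0.40).

Next is the top of the climb. Where does it stand? The transition state comes at 33% of the stretch of the path in which the bonds change, and judged by how far the bond changes have come, the transition state is central. Reaching this saddle point means crossing a barrier in electronic energy above the minimum at the reactant end of the path at B3LYP-D3(BJ)/def2-SVP in the gas phase that comes to 39.7 kcal/mol. Beside it stands a barrier in electronic energy above the minimum at the reactant end of the path at ωB97M-V/def2-TZVP//B3LYP-D3(BJ)/def2-SVP in the gas phase that comes to 43.1 kcal/mol.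

Past the saddle point, watch C2 and its two partners, C8 and N6, and check the two ring bonds once more. Then, 50% into the stretch of the path in which the bonds change, the electronic energy at B3LYP-D3(BJ)/def2-SVP in the gas phase stands at 30.5 kcal/mol above the minimum at the reactant end of the path; C2-N6 is 1.85 Å long (bond order 0.48), C2-C8 is 1.52 Å long (0.75), N6-O3 is 2.22 Å long (0.08), C4-O7 is 2.25 Å long (0.09).

That leaves the sequence. Take the nitrogen-oxygen bond of the ring: along the path N6-O3 changes before C2-N6, and along the path N6-O3 changes before C2-C8. Now take the carbon-oxygen bond of the ring that breaks: along the path C4-O7 changes before C2-N6, and along the path C4-O7 changes before C2-C8. Is there a stop on the way, at an intermediate? The path runs in one stage.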